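Look at what sits on the reacting atoms in this reaction: `C[C:2](=O)[O:8]/[CH:9]=[CH:4]\[CH:7]=[N:6]\c1cc(F)cc(F)c1>>C[C:2](=O)[N:6](c1cc(F)cc(F)c1)/[CH:7]=[CH:4]\[CH:9]=[O:8]`. As drawn, from left to right, this step is a 1,5-shift of an acyl group from oxygen to nitrogen.

In the reactant, O8 carries an acetyl group: C2 bears a methyl group and a carbonyl oxygen, and its remaining bond goes to O8. The other neighbour of O8 is C9. C9 carries one hydrogen and is double-bonded to C4, which also carries one hydrogen. O8 and C7 stand cis across that double bond. C4 is joined by a single bond to C7, another carbon with one hydrogen. C7 is double-bonded to N6, the nitrogen of an imine. The remaining substituent on N6 is a benzene ring of six carbons with a fluorine on each meta position. The chain from O8 to N6 runs through C9, C4 and C7, with the acetyl group at one end and the fluorinated ring at the other. N6 and O8 carry no hydrogen, and no atom in the molecule has a formal charge.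

The changes at C2 are two: N6-C2 forms and O8-C2 breaks. The acetyl group keeps its methyl group and its carbonyl oxygen. The chain changes as well: C7-C4 rises to a double bond, C9-O8 rises to a double bond, N6-C7 drops to a single bond, and C4-C9 drops to a single bond. No bond of the fluorinated ring changes, and no hydrogen moves.

In the product, N6 is an amide nitrogen bearing the acetyl group, the fluorinated ring and C7, and O8 is the oxygen of an aldehyde at C9. N6 and C9 stand cis across the new double bond between C7 and C4.

In this class one molecule passes through the saddle point; level, geometries and harmonic frequencies: B3LYP-D3(BJ)/def2-SVP; an ideal gas, 298.15 K, 1 atm; barriers count from the reactant at its lowest located minimum. From electronic to Gibbs free energy a barrier adds three changes: zero-point energy, thermal enthalpy, and entropy times minus the temperature. 13.7 kcal/mol in electronic energy, 15.8 kcal/mol in free energy: a correction of +2.1 kcal/mol. One molecule keeps its translation and nearly all its rotation: the entropy term alone comes to +3.1 kcal/mol. In the 96 reactions counted for this class the median correction is +2.0 kcal/mol, four in five from +1.2 kcal/mol to +2.5 kcal/mol; here it lies inside that range. A margin of 0.8 kcal/mol around the electronic barrier plus 2.0 kcal/mol took in at least four in five of these reactions: keep it for a further reaction. Here: 13.7 kcal/mol plus 2.0 kcal/mol makes 15.7 kcal/mol, against 15.8 kcal/mol computed: 0.1 kcal/mol apart, inside the margin.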